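The bonds to be made and broken in `CC(=O)OC[CH2:1][S:4][S@:9](C(C)(C)C)=[O:5]>>CC(=O)OC[CH:1]=[S:4].CC(C)(C)[S:9][OH:5]` are H1-O5, which forms, and H1-C1 and S4-S9, which break. The step drawn here, read from left to right, is a syn elimination of a thiosulfinate over five centres, giving a thiocarbonyl compound and a sulfenic acid. The reactant `CC(=O)OC[CH2:1][S:4][S@@:9](=[O:5])C(C)(C)C` has a two-carbon chain between an acetate ester oxygen at one end and S4 at the other. C1 is the methylene carbon bonded to S4; it bears H1, a second hydrogen and the neighbouring methylene carbon, which carries the ester oxygen. S4 is a divalent sulfur bonded to C1 and S9. S9 is a stereocentre and bears S4, a tert-butyl group and O5, drawn with a double bond. O5 is terminal and bears no hydrogen in the reactant. At the saddle point the reacting atoms form a ring of five atoms. C1-S4 rises to a double bond in the thiocarbonyl compound `CC(=O)OC[CH:1]=[S:4]`, where C1 now bears one hydrogen and S4 is terminal. S9-O5 drops to a single bond in the sulfenic acid `CC(C)(C)[S:9][OH:5]`, where O5 now bears the former H1 and S9 bears the tert-butyl group and O5. Measured from the reactant at its lowest located minimum, the two barriers share one level, B3LYP-D3(BJ)/def2-SVP, which also gave geometries and harmonic frequencies; the gas counts as ideal, 1 atm, 298.15 K; in this class one molecule passes through the saddle point. To reach a free energy of activation the electronic barrier is corrected for zero-point energy, for thermal enthalpy and, through minus the temperature times its change, for entropy. This step's barrier goes from 18.9 kcal/mol in electronic energy to 15.0 kcal/mol in free energy: by -3.9 kcal/mol. Counted over 96 of the class's steps, the correction has a median of -3.2 kcal/mol; the middle four fifths reach from -4.1 kcal/mol to -2.8 kcal/mol; the step told here lies inside that range. With 3.2 kcal/mol taken off, the electronic barrier met the barrier in free energy within 0.9 kcal/mol in at least four of five counted steps; the same serves for a further step of the class. 18.9 kcal/mol less 3.2 kcal/mol leaves 15.7 kcal/mol; computed: 15.0 kcal/mol; the gap, 0.7 kcal/mol, lies inside the margin.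

How often such an estimate holds was counted on some computed cases of the class; for further cases it may hold less often.

Oxidised sulfur needs a larger basis than def2-SVP. This step's electronic barrier is better taken from ωB97M-V/def2-TZVP, which on the same geometries gives 27.5 kcal/mol.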